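`CC1C[NH:1][C:7]1(C)[CH:5]=[C:3]=[O:4]`

Notes to self on the ring expansion. Bond bookkeeping: N1-C3 forms and N1-C7 breaks. Those are the one bond made and the one bond lost as drawn. Alongside them, C3-C5 drops to a single bond and C7-C5 rises to a double bond. O4 stays on C3 throughout.

The reactant is `CC1C[NH:1][C:7]1(C)[CH:5]=[C:3]=[O:4]`. N1 and C7 are neighbours in a ring of four atoms as drawn, and C7 also carries a methyl group and the side chain C5, C3, O4. The product is `CC1C[NH:1][C:3](=[O:4])[CH:5]=[C:7]1C`. Here N1 is bonded to the carbonyl carbon C3, and the drawn ring has six members. In effect N1 leaves C7 and lands on C3, two carbons further along the chain.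

At the saddle point the reacting atoms form a ring of four atoms: N1, C3, C5, C7.

All geometries, meaning the saddle point and the minima on either side, were optimised at B3LYP-D3(BJ)/def2-SVP; every other level is a single point on those structures. Open questions for these notes: how high is the barrier at the geometry's own level? How much does that number move when the level changes, and which way? Does the reaction energy move too?

Convention to remember: barriers are counted from the minimum at the reactant end of the path; unless something else is named they are given in electronic energy, in the gas phase, at B3LYP-D3(BJ)/def2-SVP.

At the geometry's own level the step has a 28.0 kcal/mol barrier in electronic energy above the minimum at the reactant end of the path at B3LYP-D3(BJ)/def2-SVP in the gas phase. Its companion is a reaction energy in electronic energy between the minima at the two ends of the path at B3LYP-D3(BJ)/def2-SVP in the gas phase that comes to -48.3 kcal/mol.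

Now the same basis set with the next level name. This single point gives a 28.4 kcal/mol barrier in electronic energy above the minimum at the reactant end of the path at B3LYP/def2-SVP//B3LYP-D3(BJ)/def2-SVP in the gas phase. For the shift, in electronic energy in the gas phase, the change from B3LYP-D3(BJ)/def2-SVP to B3LYP/def2-SVP//B3LYP-D3(BJ)/def2-SVP moves the barrier, counted from the minimum at the reactant end of the path, by 0.4 kcal/mol, which counts as about the same. The two ends of the path are linked by a reaction energy in electronic energy between the minima at the two ends of the path at B3LYP/def2-SVP//B3LYP-D3(BJ)/def2-SVP in the gas phase that comes to -48.0 kcal/mol.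

Next level in the series. The step now shows a 32.2 kcal/mol barrier in electronic energy above the minimum at the reactant end of the path at M06-2X/def2-TZVP//B3LYP-D3(BJ)/def2-SVP in the gas phase. Against the starting level, in electronic energy in the gas phase, the change from B3LYP-D3(BJ)/def2-SVP to M06-2X/def2-TZVP//B3LYP-D3(BJ)/def2-SVP raises the barrier, counted from the minimum at the reactant end of the path, by 4.2 kcal/mol. Going with it is a reaction energy in electronic energy between the minima at the two ends of the path at M06-2X/def2-TZVP//B3LYP-D3(BJ)/def2-SVP in the gas phase that comes to -45.6 kcal/mol.

Final level. The single points yield a 30.5 kcal/mol barrier in electronic energy above the minimum at the reactant end of the path at ωB97M-V/def2-TZVP//B3LYP-D3(BJ)/def2-SVP in the gas phase. With it comes a reaction energy in electronic energy between the minima at the two ends of the path at ωB97M-V/def2-TZVP//B3LYP-D3(BJ)/def2-SVP in the gas phase that comes to -44.7 kcal/mol. As for the shift, in electronic energy in the gas phase, the change from B3LYP-D3(BJ)/def2-SVP to ωB97M-V/def2-TZVP//B3LYP-D3(BJ)/def2-SVP raises the barrier, counted from the minimum at the reactant end of the path, by 2.5 kcal/mol.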